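Question: how far can the median barrier of a reaction class stand in for the barrier of one of its members, taking as the case the insertion drawn as `[CH-:9]=[NH2+:2].NOC[CH3:6]>>NOC[CH2:6][CH2:9][NH2:2]`?

The answer starts from the drawings. One reactant is `[CH-:9]=[NH2+:2]`, a two-atom skeleton in which C9 carries a formal negative charge and N2 a formal positive one. The other is `NOC[CH3:6]`, a chain whose terminal carbon C6 bears the hydrogen H6; at the opposite end of that chain sits an oxygen joined to a nitrogen, and neither of these atoms carries a label. The product is `NOC[CH2:6][CH2:9][NH2:2]`. Comparing the two sides atom by atom shows what has to happen. C9-H6 forms. C9-C6 forms. C6-H6 breaks. C9 thus enters between C6 and H6, and the three atoms C9, C6 and H6 make up a three-membered ring at the transition state, while N2 stays outside it. In the product the formal charges are gone.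

Now to the group of reactions from which a number can be borrowed. By what is such a group held together, and over how many reactions is it counted?

The class is defined by the bonds that form, break and change their bond order (C9-H6 and C9-C6 form, C6-H6 breaks, and C9-N2 changes its bond order), by two reactant molecules and by the RGD1 data set, computed anew at B3LYP-D3(BJ)/def2-SVP; nothing else is shared by rule. The numbers of the class are counted over 36 of the reactions of this class from the RGD1 data set that we have computed anew, each with a path of our own that joins its two ends.

Before a number of that kind is read, the convention has to be fixed: energies are given in electronic energy at ωB97M-V/def2-TZVP//B3LYP-D3(BJ)/def2-SVP in the gas phase, unless something else is named, and a barrier is counted from the complex of the two partners. On this footing the anchor is a median barrier of the class of 29.7 kcal/mol in electronic energy above the complex of the two partners. Toward the bottom of the distribution stands a 10th-percentile barrier of the class of 23.3 kcal/mol. The companion figure for the two ends of the path is a median reaction energy of the class of -51.1 kcal/mol in electronic energy.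

How does this borrowed value serve for the present case? In the comparison with the calculation, the class card's estimate of 29.7 kcal/mol for the barrier in electronic energy above the complex of the two partners at ωB97M-V/def2-TZVP//B3LYP-D3(BJ)/def2-SVP in the gas phase, made without this reaction, came out 7.3 kcal/mol too low. The yardstick for such a miss is a mean absolute error of 5.3 kcal/mol for the card's own estimate of the barrier in electronic energy (the median of the other members), each member left out in turn.

Next come the energies of the reaction itself. The optimised path has a 37.0 kcal/mol barrier in electronic energy above the complex of the two partners at ωB97M-V/def2-TZVP//B3LYP-D3(BJ)/def2-SVP in the gas phase. Between the end points the calculation finds a reaction energy of -45.1 kcal/mol in electronic energy between the minima at the two ends of the path at ωB97M-V/def2-TZVP//B3LYP-D3(BJ)/def2-SVP in the gas phase.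

The same procedure can be applied to the geometry of the saddle point. What do the three changing bonds look like there, and how near does the card come? The class statistics offer a median C9-H6 length of 1.22 Å at the transition states of the class and a median C6-H6 length of 1.45 Å, with a 10th-percentile C6-H6 length of 1.36 Å. For the bond from C9 to the hydrogen, the class card's estimate of 1.22 Å for C9-H6 at the transition state, made without this reaction, came out 0.02 Å too long. For the carbon-carbon contact, the class card's estimate of 2.29 Å for C9-C6 at the transition state, made without this reaction, came out 0.09 Å too short. For the bond that gives up its hydrogen, the class card's estimate of 1.45 Å for C6-H6 at the transition state, made without this reaction, came out 0.06 Å too short. The optimised saddle point of this reaction has lengths of 1.20 Å for C9-H6 and 2.38 Å for C9-C6 and 1.51 Å for C6-H6 at the transition state.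

Lengths alone leave open how far each bond has changed. For that measure, the bond orders are of Wiberg's kind, in the IAO basis, at B3LYP-D3(BJ)/def2-SVP. Where on the path does the saddle point lie? By this measure, the saddle point is late. Which of the two bonds to C9 has come further? Here at the transition state, C9-C6 is less advanced than C9-H6. And as for the bond of C6 to the hydrogen, at the transition state, C6-H6 is further along than C9-C6.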